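Begin at the reactant end of the path, before any bond has started to change. Two separate molecules stand there, and the step as drawn is `COC(=O)[CH:9]=[N+:7]=[N-:8].C/[CH:6]=[N:3]/C>>COC(=O)[C@@H:9]1[N:7]=[N:8][N:3](C)[C@H:6]1C`. The step drawn here, read from left to right, is a 1,3-dipolar cycloaddition of a diazo compound to an imine.

What is the diazo compound? It is methyl diazoacetate. Its carbon C9 carries one hydrogen and the methyl ester group, whose carbonyl carbon is bonded directly to C9. C9 is doubly bonded to N7, and N7 is doubly bonded to N8. As drawn, N7 bears a formal positive charge and N8, at the end of the chain, a formal negative charge.

What is the imine? It is a small neutral molecule with a double bond between C6 and N3. C6 carries one hydrogen and a methyl group, and N3 carries a methyl group. Each end of that double bond therefore bears one methyl group, and the ester group of the other molecule stands on the carbon that will meet C6.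

Which new bonds form? There are two. C9-C6 forms between the two carbon atoms. N8-N3 forms between the terminal nitrogen of the diazo chain and the imine nitrogen. At the saddle point the reacting atoms form a ring of five atoms.

What happens to the bonds already present? C9-N7 drops to a single bond, and C6-N3 drops to a single bond. N7 and N8 are joined by a double bond in both drawings. Nothing breaks as drawn and no atom leaves, so every atom of the two molecules is found again in the one product.

What stands at the far end of the path? The product is `COC(=O)[C@@H:9]1[N:7]=[N:8][N:3](C)[C@H:6]1C`, and it is neutral, with the formal charges of the diazo group gone. It holds a ring of five atoms, read round as C9, N7, N8, N3, C6 and back to C9. C9 keeps its hydrogen and the methyl ester group, C6 keeps its hydrogen and methyl group, and N3 keeps its methyl group. The ester group and the methyl group on C6 now stand on neighbouring ring carbons, and C9 and C6 are both drawn as stereocentres.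

Counted from the complex of the two partners, the energies are electronic, at B3LYP-D3(BJ)/def2-SVP in the gas phase; how far a bond has come is measured by the share made of its change in Wiberg bond order from end to end of the path. This step's barrier is 28.2 kcal/mol and its reaction energy -10.9 kcal/mol. The saddle point has C9-C6 at 2.07 Å (bond order 0.45) and N8-N3 at 2.08 Å (bond order 0.38). The 53 steps of its class, computed alike, have a median of 37% for how far the two forming bonds have come at the saddle point, and eight of ten lie between 33% and 41%; here it is 39% on the mean: this step lies inside that span. Up to a reaction energy of -14.6 kcal/mol, their median, these steps make up the more downhill half, with saddle points at a median of 34%; the other half at 40%: in this class the bonds have come less far at the saddle points of the more downhill steps; this step is of the less downhill half. Its class beside two others computed alike, in the order of their median reaction energies; each gives that median and the median of how far the bonds have come at the saddle points: 54 steps of the kind a 1,3-dipolar cycloaddition of a nitrile imine to a carbonyl group: -42.9 kcal/mol, 26%; this step's own class, 53 steps: -14.6 kcal/mol, 37%; 59 steps of the kind a retro-Diels-Alder loss of carbon dioxide from the bicyclic adduct of a 2-pyrone and an alkene: -8.5 kcal/mol, 54%. Of every 100 steps of this step's class 60 have the bond in C9-C6's place further along at the saddle point, 0 the one in N8-N3's place, and in 40 the two are level or no call can be made; for this step no call can be made. In this step's class the bonds have come within 4 points of the class's median in eight of ten or more of the steps: so much to allow for on a next step of the class; less far the more downhill that next step is.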